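In `Cl[C:2]#[N+:4][O-:7].C[C:9](C(F)(F)F)=[O:1]>>C[C@@:9]1(C(F)(F)F)[O:7][N:4]=[C:2](Cl)[O:1]1`, a chlorine atom sits on C2, and C9 carries a methyl group and a trifluoromethyl group.

The step drawn here, read from left to right, is a 1,3-dipolar cycloaddition of a nitrile oxide to a carbonyl group.

What are the molecules on the two sides? On the left, `[O-:7][N+:4]#[C:2]Cl` is the nitrile oxide: C2 is triple-bonded to N4, N4 bears a formal positive charge, and O7, bonded to N4, bears a formal negative charge. Its partner `C[C:9](=[O:1])C(F)(F)F` is a ketone, with C9 and O1 as the carbon and oxygen of its carbonyl group. On the right stands a single molecule, `C[C@@:9]1(C(F)(F)F)[O:7][N:4]=[C:2](Cl)[O:1]1`, which has no formal charges. It contains a five-membered ring of C9, O7, N4, C2 and O1.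

Which bonds are new? Two bonds form: C2-O1 joins the carbon of the nitrile oxide to the carbonyl oxygen, and O7-C9 joins the oxygen of the nitrile oxide to the carbonyl carbon.

Which bonds are gone? As drawn, no connection between two atoms is lost. O1-C9 drops to a single bond, and C2-N4, triple on the left, is a double bond on the right.

How is C9 drawn in the product? Its four substituents differ, namely the methyl group, the trifluoromethyl group, O1 and O7, and the drawing gives it one configuration.

All energies are electronic energies in the gas phase; only the level of the energy changes: the geometries are those of B3LYP-D3(BJ)/def2-SVP; reaction energies are differences between the separate, relaxed molecules of the two sides. The reaction energy of this step is -37.0 kcal/mol at B3LYP/def2-SVP, -42.1 kcal/mol at B3LYP-D3(BJ)/def2-SVP; that is a shift of -5.1 kcal/mol. For this class (73 counted steps), the same change of level shifts the reaction energy by -5.1 kcal/mol in the median, by -5.7 kcal/mol to -4.2 kcal/mol in eight of ten; this step, one of those counted, lies inside that span. For a further step in this class, take 5.1 kcal/mol off its reaction energy at B3LYP/def2-SVP to estimate the one at B3LYP-D3(BJ)/def2-SVP, allowing 0.9 kcal/mol, that span's farthest reach from its median; the margin tells how well the one level can stand in for the other in this class, not how accurate either is. On this step -37.0 kcal/mol less 5.1 kcal/mol gives -42.1 kcal/mol, which is the value computed at B3LYP-D3(BJ)/def2-SVP to the tenth. On the same geometries the more reliable ωB97M-V/def2-TZVP gives this step a reaction energy of -50.0 kcal/mol.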